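`Br[C:9]1=[CH:3][C@H:5]2O[C@@H:4]1[CH:1]=[CH:7]2`

Bromine sits on C9, next to the bridgehead C4, and a single hydrogen sits on C3, next to the bridgehead C5, in the reaction as drawn: `Br[C:9]1=[CH:3][C@H:5]2O[C@@H:4]1[CH:1]=[CH:7]2>>Br[c:9]1[cH:3][cH:5]o[cH:4]1.[CH:7]#[CH:1]`. The step drawn here, read from left to right, is a retro-Diels-Alder loss of an alkyne from a 7-oxanorbornadiene to a furan.

What does the reactant hold? It is a bicycle of six carbons and one oxygen. Three bridges run between C4 and C5: the oxygen atom, the pair C9 and C3 joined by a double bond, and the pair C1 and C7 joined by a double bond. The six carbons make a six-membered ring, and the oxygen closes two five-membered rings with them.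

What sits on the carbons? C4 and C5 each bear one hydrogen, and so do C1, C7 and C3. Bromine is the sole substituent other than hydrogen.

Do the two bridgeheads carry the same surroundings? They do not. C4 has the bromine-bearing C9 beside it, and C5 has C3 beside it.

Which bonds break? Two do: C5-C7 and C4-C1. These are the single bonds that tie the unsubstituted bridge to the bridgeheads. C4-C1 starts at the bridgehead beside the bromine-bearing carbon, and C5-C7 starts at the other one.

What becomes of the bonds that remain? C1-C7 rises to a triple bond. C5-C3 rises to a double bond, C9-C4 rises to a double bond, and C3-C9 drops to a single bond.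

What is new in the products? The alkyne stands free, with one hydrogen on each carbon. The five-membered ring of oxygen, C4, C9, C3 and C5 now stands alone as a furan, with bromine on C9.

Barriers from the reactant at its lowest located minimum, in electronic energy, in the gas phase, on geometries optimised at B3LYP-D3(BJ)/def2-SVP. The barrier of this step: 38.6 kcal/mol at M06-2X/def2-TZVP; 42.0 kcal/mol at ωB97M-V/def2-TZVP; the move, +3.4 kcal/mol. The class's own record, 153 steps computed alike: a median move of +3.8 kcal/mol, eight of ten from +3.4 kcal/mol to +4.3 kcal/mol: this step lies at the lower edge of that span. The barrier at M06-2X/def2-TZVP with the class's median added came within 0.5 kcal/mol of the barrier at ωB97M-V/def2-TZVP in eight of ten or more of these steps: allow for as much on a next step of the class. Tried on this step: 42.4 kcal/mol expected, 42.0 kcal/mol found at ωB97M-V/def2-TZVP: off by 0.4 kcal/mol, inside the allowance.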